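From the drawing: `C(c1ccc(CNc2c[c:1]c(N(C[CH:6]=[CH2:7])C(CC(C)(C)C)=O)c(c2)N2CCCCC2)cc1)(F)(F)F>>c1c(C(F)(F)F)ccc(c1)CNc1c[c:1]2c(c(N3CCCCC3)c1)N(C[C@H:6]2[CH2:7])C(=O)CC(C)(C)C`. C1 is a ring carbon with an open valence and no hydrogen. One ring neighbour of C1 bears the amide nitrogen; the other is a ring carbon with a hydrogen, and the ring carbon beyond that carries the benzylamino nitrogen, whose benzyl ring has the trifluoromethyl group. The piperidine ring sits on the ring carbon at the other side of the amide-bearing carbon. The amide nitrogen also carries the acyl group with its tert-butyl end and the allyl group. C6 is the inner alkene carbon, with one hydrogen and a methylene link to the amide nitrogen; C7 is the terminal methylene carbon. So C1 and C6 are tied together through the amide nitrogen.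

Between the drawings, C6-C1 forms and C7-C6 becomes single. Of the drawn bonds, none breaks. In the product the open valence is on C7. The step is an attack of an aryl radical on an allyl group that closes a five-membered ring.

How long is C6-C1 in the transition structure? And how far has C7-C6 stretched from the drawn double bond there? The calculation shows C6-C1 at 2.27 Å at the transition state and C7-C6 measuring 1.35 Å in the transition structure. Beside these stands C7-C6 measuring 1.32 Å at the start of the path. Next come C6-C1 measuring 1.52 Å at the product end of the path and C7-C6 measuring 1.48 Å at the product end of the path.

Now the energies: numbers mean gas-phase free energy (298 K and 1 atm, low modes after Grimme), measured from the minimum on the reactant side. Both geometries and energies were computed with OrbMol v2, which is a neural network potential. How high is the barrier to forming C6-C1? The computed answer is a 6.2 kcal/mol barrier. And where does the step finish? The closure comes with a -28.8 kcal/mol reaction energy, between the minima at either end. The path started from a single initial conformer. The potential aims to copy ωB97M-V with def2-TZVPD.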